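Which bonds change when this adduct comes apart, `CC[C@@H]1[C@@H](C=O)[C@H:3]2[N:9]=[N:4][C@:7]1(C)[N:8]=[N:1]2>>CC[C@@H]1[C@@H](C=O)[CH:3]=[N:9][N:4]=[C:7]1C.[N:1]#[N:8]`, and what does the calculation make of that step?

Between atoms that were apart, no bond forms. Two bonds break, C7-N8 and N1-C3. The step drawn here, read from left to right, is a retro-Diels-Alder loss of dinitrogen from the bicyclic adduct of an azine and an alkene. The reactant, `CC[C@@H]1[C@@H](C=O)[C@H:3]2[N:9]=[N:4][C@:7]1(C)[N:8]=[N:1]2`, is a bicycle with C3 and C7 as its bridgeheads. Three bridges of two atoms each join them: N8 and N1 with a double bond between them, N9 and N4 with a double bond between them, and two ring carbons, one bearing an ethyl group and one a formyl group. C7 carries a methyl group and has the ethyl-bearing carbon as its ring neighbour; C3 carries a hydrogen and has the formyl-bearing carbon as its ring neighbour. On the product side stand two molecules. One is dinitrogen, `[N:1]#[N:8]`, made of N1 and N8, and N8-N1 rises to a triple bond. The other, `CC[C@H]1[C:7](C)=[N:4][N:9]=[CH:3][C@@H]1C=O`, is a six-membered ring of C3, N9, N4, C7 and the two substituted carbons. In it C3-N9 rises to a double bond, C7-N4 rises to a double bond, and N9-N4 drops to a single bond.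

Both levels are run on one set of geometries, from B3LYP-D3(BJ)/def2-SVP; each reaction energy is taken between the separate, relaxed molecules of the two sides; all energies are electronic energies in the gas phase. This step's reaction energy reads -32.7 kcal/mol at B3LYP-D3(BJ)/def2-SVP and -38.1 kcal/mol at B3LYP-D3(BJ)/def2-TZVP; that is a shift of -5.4 kcal/mol. Within the class, over 538 counted steps, shifts run from -6.4 kcal/mol to -5.3 kcal/mol in eight cases of ten, with a median of -5.9 kcal/mol; among those counted, this step lies inside that span. For a further step in this class, take 5.9 kcal/mol off the value at B3LYP-D3(BJ)/def2-SVP, and the result estimates its reaction energy at B3LYP-D3(BJ)/def2-TZVP, give or take 0.6 kcal/mol (how far the span above reaches from its median); it is the shift's spread that the margin measures: how near either level comes to the true value is another matter. For this step the rule yields -32.7 kcal/mol less 5.9 kcal/mol, that is -38.6 kcal/mol, against -38.1 kcal/mol at B3LYP-D3(BJ)/def2-TZVP; the difference, 0.5 kcal/mol, is inside the margin.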